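`CC(C)(C)[C:8]#[N+:3][CH-:1]/[C:4](C(F)(F)F)=[N:7]/C`

How much does the barrier of this step depend on the level of theory, and where do I even begin?

Good question. Begin with the atoms, before any energy. C8 carries a tert-butyl group and is triple-bonded to N3, which bears a formal positive charge. N3 is joined to C1, a carbon with one hydrogen and a formal negative charge. C1 is joined to C4, which carries a trifluoromethyl group and is double-bonded to N7. N7 carries a methyl group. So the two ends of this chain are C8, beside its tert-butyl group, and N7, beside its methyl group.

Now look at the reaction as drawn: `CC(C)(C)[C:8]#[N+:3][CH-:1]/[C:4](C(F)(F)F)=[N:7]/C>>CC(C)(C)[c:8]1[n:7](C)[c:4](C(F)(F)F)[cH:1][n:3]1`. As drawn, from left to right, this step is a ring closure of a C-imidoyl nitrile ylide to an imidazole. C8-N7 is the new bond. The product holds a five-membered ring.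

The saddle point and the minima on both sides were optimised at B3LYP-D3(BJ)/def2-SVP, and each other level is a single point on those geometries. That leaves three questions for you to keep in mind. How high is the barrier at the level of the geometry? What does each other level give for this same saddle point? How large is each shift?

Here the level is B3LYP-D3(BJ)/def2-SVP in the gas phase, energies are told in electronic energy and a barrier is measured from the reactant at its lowest located minimum, save where something else is named. For the geometry's own level, the calculation gives a 1.1 kcal/mol barrier at B3LYP-D3(BJ)/def2-SVP in the gas phase, in electronic energy, above the reactant at its lowest located minimum. The first single point carries a 2.1 kcal/mol barrier at B3LYP/6-31G(d)//B3LYP-D3(BJ)/def2-SVP in the gas phase, in electronic energy, above the reactant at its lowest located minimum. The second single point comes out with a 0.5 kcal/mol barrier at ωB97X-D/6-311+G(d,p)//B3LYP-D3(BJ)/def2-SVP in the gas phase, in electronic energy, above the reactant at its lowest located minimum.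

Now the two ends of the step, taken in the same order of levels. The optimised structures have a reaction energy of -59.8 kcal/mol at B3LYP-D3(BJ)/def2-SVP in the gas phase, in electronic energy, between the reactant and the product, each at its lowest located minimum. The first single point carries a reaction energy of -56.9 kcal/mol at B3LYP/6-31G(d)//B3LYP-D3(BJ)/def2-SVP in the gas phase, in electronic energy, between the reactant and the product, each at its lowest located minimum. The second has a reaction energy of -66.7 kcal/mol at ωB97X-D/6-311+G(d,p)//B3LYP-D3(BJ)/def2-SVP in the gas phase, in electronic energy, between the reactant and the product, each at its lowest located minimum.

With those values in front of us, we can return to your question and place each barrier beside the one from the geometry's own level, one level at a time. Set against B3LYP-D3(BJ)/def2-SVP, B3LYP/6-31G(d)//B3LYP-D3(BJ)/def2-SVP moves the barrier, counted from the reactant at its lowest located minimum, by 1.0 kcal/mol: the two values count as about the same; both barriers are in electronic energy in the gas phase. For the remaining level, set against B3LYP-D3(BJ)/def2-SVP, ωB97X-D/6-311+G(d,p)//B3LYP-D3(BJ)/def2-SVP moves the barrier, counted from the reactant at its lowest located minimum, by 0.6 kcal/mol: the two values count as about the same; both barriers are in electronic energy in the gas phase.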